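`COc1ccc(NC(=O)Nc2nc(C)c([C:5](C)=[O:7])s2)cc1.[IrH+:1]<-1<-2<-3<-45(<-[NH:3](CC[O:4]5)C)<-[cH]5[cH]4[cH-]3[cH]2[cH]51`

The organic partner is a ketone whose carbonyl carbon C5 is bonded to a methyl group and to a thiazole ring, and O7 is its carbonyl oxygen. The thiazole ring carries a second methyl group and a urea nitrogen, and the far side of the urea ends in a methoxyphenyl ring. No bond ties this ketone to the iridium complex drawn with it. The step reads `COc1ccc(NC(=O)Nc2nc(C)c([C:5](C)=[O:7])s2)cc1.[IrH+:1]<-1<-2<-3<-45(<-[NH:3](CC[O:4]5)C)<-[cH]5[cH]4[cH-]3[cH]2[cH]51>>COc1ccc(NC(=O)Nc2nc(C)c([C@@H:5](C)[OH:7])s2)cc1.[Ir+:1]<-1<-2<-3<-45([N:3](C)CC[O:4]5)<-[cH]5[cH]4[cH-]1[cH]2[cH]53`. What happens here is the reduction of a carbonyl group by an iridium hydride and the amine bound beside it. In the starting complex Ir1 carries cyclopentadienyl and an amino alkoxide. The metal also carries the hydride H1, while N3 bears H3 and a methyl group, and an ethylene bridge joins N3 to O4. The charges drawn on the metal and on its ring cancel, and the complex is neutral. The origin of both geometries and energies is OrbMol v2, which is a neural network potential. As drawn, C5-H1 and O7-H3 form, and Ir1-H1 and N3-H3 break. At the start and at the end the two drawn molecules make up a single complex. The aromatic ring on C5 faces the ring ligand of Ir1, and the opposite arrangement was not computed.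

The forecaster was given the structures, the type of step, the method and a remark on the start, and no number. The forecaster reasoned that the metal, already saturated with electrons, held hydride H1 and the acidic proton H3 as a pair able to act on the carbonyl group from outside the coordination sphere, with no need for the ketone to reach the metal. It took the start to be well organised already, with N3 hydrogen-bonded through H3 to O7, and the barrier counted from that stabilised complex. It judged the ketone a poor acceptor, reasoning that electrons pushed from the urea nitrogen through the thiazole ring into the carbonyl group had to be partly given up as C5 pyramidalised, which pushed the barrier up and the saddle point later. The bare cyclopentadienyl ring seemed to make the hydride less eager than a fully methylated ring would, though donation from the alkoxide O4 helped, and a mildly attractive contact between the aromatic ring and the cyclopentadienyl ring paid back part of the cost. Hydride transfer was thought to lead, with H3 lagging and moving mainly after the saddle point, in one concerted but asynchronous step. The product was pictured as an unsaturated amido metal supported by donation from nitrogen and alkoxide, its new alcohol hydrogen-bonded to N3, and the loss of both the conjugation and the metal hydride made the step look mildly uphill. The forecaster saw Ir1-H1 stretching modestly by the saddle point.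

OrbMol v2 aims to copy ωB97M-V/def2-TZVPD, and a small network taught at this level on like steps corrected the electronic energies. Zero-point energy is left out of the electronic energies, and a hydrogen moves in this step. Values are gas-phase electronic energy, counted from the starting minimum. The step has a 26.9 kcal/mol barrier. The barrier counts from a single arrangement and conformer of the partners, and a lower one is not ruled out. The guess for the barrier, 13.0 kcal/mol, ended up 13.9 kcal/mol too low. Counted from the start, the final form is 7.5 kcal/mol higher, which leaves a return barrier of 19.4 kcal/mol. The guess for end minus start, 4.0 kcal/mol, ended up 3.5 kcal/mol too low. The hydride still bridges metal and carbon at the transition state, nearer to carbon, while the proton is on the move. Ir1-H1 passes from 1.59 Å in the reactant form to 2.01 Å at the saddle, and C5-H1 passes from 1.22 Å at the saddle point to 1.10 Å in the product form. The forecast of 1.73 Å for Ir1-H1 at the saddle lay 0.28 Å too short, and the guess of 1.55 Å for C5-H1 at the saddle point was 0.33 Å too long. N3-H3 goes from 1.02 Å in the reactant form to 1.12 Å in the transition state, and O7-H3 is 0.98 Å in the product form. The saddle-point length of O7-H3 is left out, as the method fixes it less well. O7-C5 is 1.22 Å in the reactant form, 1.33 Å in the transition state and 1.42 Å in the product form. Ir1-N3 is 2.14 Å in the reactant form, 2.09 Å at the transition state and 1.95 Å in the product form, and Ir1-O4 passes from 2.05 Å through 1.98 Å in the transition structure to 1.96 Å. The angle Ir1-H1-C5 is 149° in the transition structure, and the angle N3-H3-O7 measures 170° in the transition state.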